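`C/[C:8](N)=[N:6]\[C@H:5](N)[N:1](C)C`

As drawn, a methyl group and an amino group sit on C8, while an amino group, a dimethylamino group and one hydrogen sit on C5: `C/[C:8](N)=[N:6]\[C@H:5](N)[N:1](C)C>>C[C@@:8](N)(/[N:6]=[CH:5]/N)[N:1](C)C`. This step is classed by the bonds that change in it: a carbon-nitrogen bond forms, a carbon-nitrogen bond breaks, a carbon-nitrogen single bond becomes a double bond and a carbon-nitrogen double bond becomes a single bond; the other members are steps that start from one molecule, taken from a public data set and computed anew, that share this pattern. Membership goes by the changing bonds and by which of them share an atom, not by what else the molecule bears; the largest member has 10 non-hydrogen atoms.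

The reactant is one open chain with no ring in it. C8 is joined to N6 by a double bond, and N6 is joined to C5 by a single bond. N6 has the two carbons C5 and C8 as its neighbours and carries no hydrogen. C5 is bonded to three nitrogens, N1, N6 and the nitrogen of its amino group, and it is the stereocentre of the reactant. N1 is the nitrogen of the dimethylamino group, with two methyl groups and C5 as its neighbours. In the step, N1-C8 forms and C5-N1 breaks. C8-N6 drops to a single bond and C5-N6 rises to a double bond. At the saddle point the reacting atoms N1, C5, N6 and C8 form a ring of four atoms. In the product, C8 has four single bonds, to its methyl group, its amino group, N1 and N6, and it is now the stereocentre. C5 now bears its hydrogen, its amino group and the double bond to N6.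

In this class one molecule passes through the saddle point; its barriers here are measured from the minimum at the reactant end of the path, at B3LYP-D3(BJ)/def2-SVP, gas phase, on that level's own geometries and harmonic frequencies. To the electronic barrier is added the change in zero-point energy, the energy that a molecule's vibrations keep even at absolute zero. The electronic barrier of this step, 44.9 kcal/mol, becomes 42.2 kcal/mol with zero-point energy: the correction amounts to -2.7 kcal/mol. Counted over 99 of the class's steps, the correction has a median of -1.6 kcal/mol; the middle four fifths reach from -2.5 kcal/mol to -0.8 kcal/mol; the step told here lies under that range. An estimate for a further step of the class: its electronic barrier with 1.6 kcal/mol taken off, give or take 0.9 kcal/mol; at least four counted steps in five bear that out. Tried on this step: 44.9 kcal/mol with 1.6 kcal/mol taken off comes to 43.3 kcal/mol; the calculation gives 42.2 kcal/mol: 1.1 kcal/mol off, outside the margin.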